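`C/[C:4](c1ccc(Br)cc1)=[S+:9]\[O-:3].C[C:1]#[C:7]Br>>C[C@@:4]1(c2ccc(Br)cc2)[S:9][O:3][C:1](C)=[C:7]1Br`

`C/[C:4](c1c(F)c(F)c(F)c(F)c1F)=[S+:9]\[O-:3].C[C:1]#[C:7]Br>>C[C@@:4]1(c2c(F)c(F)c(F)c(F)c2F)[S:9][O:3][C:1](C)=[C:7]1Br`

Read from left to right, both reactions drawn here are of one class: each is a 1,3-dipolar cycloaddition of a sulfine (a thiocarbonyl oxide) to an alkyne.

The 4-bromophenyl member and the pentafluorophenyl member differ in one group, the aryl ring on C4. In the 4-bromophenyl member, this ring carries a bromine atom opposite the carbon attached to C4 and hydrogen at the other four positions; in the pentafluorophenyl member, all five remaining ring positions carry fluorine. The group is bonded directly to C4, an atom that gains a bond in the reaction. Each sulfine also has a methyl group on C4, which is joined by a double bond to S9. S9 carries the formal positive charge and is bonded to O3, which carries the formal negative charge. The alkyne partner is the same molecule in both reactions: a triple bond C7-C1 with a bromine atom on C7 and a methyl group on C1. Two bonds form, C4-C7 and O3-C1. No bond is drawn as breaking outright: C4-S9 drops to a single bond, and C7-C1 becomes a double bond. Each product is a neutral ring of five atoms, in the sequence C4, S9, O3, C1, C7, and C4 in it is a stereocentre, drawn with one configuration.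

Both levels are asked on one set of geometries, optimised at B3LYP-D3(BJ)/def2-SVP; no lower barrier is named where the two lie within 1.0 kcal/mol; all barriers here are electronic energies in the gas phase; the two barriers have one kind of zero: the separated molecules. The barriers at M06-2X/def2-TZVP are 21.8 kcal/mol for the 4-bromophenyl member and 23.4 kcal/mol for the pentafluorophenyl member; the gap is 1.6 kcal/mol, and the lower barrier is the 4-bromophenyl member's. The 4-bromophenyl member comes to a barrier of 19.9 kcal/mol at ωB97M-V/def2-TZVP, the pentafluorophenyl member to one of 21.8 kcal/mol: the 4-bromophenyl member has the lower one, by 1.9 kcal/mol. The change from M06-2X/def2-TZVP to ωB97M-V/def2-TZVP moves the 4-bromophenyl member's barrier by -1.9 kcal/mol and the pentafluorophenyl member's by -1.6 kcal/mol; the gap, the pentafluorophenyl member's barrier less the 4-bromophenyl member's, goes from +1.6 kcal/mol to +1.9 kcal/mol: a move of 0.3 kcal/mol. With 566 pairs of 461 reactions of this class counted, a barrier's move has a median size of 0.6 kcal/mol, a gap's move one of 0.2 kcal/mol, and eight of ten gaps move by no more than 0.5 kcal/mol; among the 259 pairs with a called gap at M06-2X/def2-TZVP the order is the same at ωB97M-V/def2-TZVP for 251, the other way round for none and too close to call for 8; this pair is one of those counted. As for a further pair of this class, the estimate of the gap at ωB97M-V/def2-TZVP is the gap at M06-2X/def2-TZVP, to within 0.5 kcal/mol in eight cases of ten; against a gap's 0.2 kcal/mol, a barrier's own median move is 0.6 kcal/mol: twice as much or more; the 0.5 kcal/mol comes from the spread of the gaps' moves and holds nothing of the error of either level. Worked on this pair: a move of 0.3 kcal/mol, within the 0.5 kcal/mol that eight of ten keep; the pair's order holds: the 4-bromophenyl member has the lower barrier at M06-2X/def2-TZVP and at ωB97M-V/def2-TZVP.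

How often such an estimate holds was counted on some computed cases of the class; for further cases it may hold less often.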